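Look at the two molecules you are given, `CO[CH:1]=[C:6]=O` and `COC(C)=[C:8]=[O:9]`. What sits on the reacting atoms? In `CO[CH:1]=[C:6]=O`, C1 carries a methoxy group and one hydrogen, and it is double-bonded to C6, which also holds a carbonyl oxygen. In `COC(C)=[C:8]=[O:9]`, C8 is double-bonded to O9, and on its other side C8 is double-bonded to a carbon that bears a methoxy group and a methyl group.

As drawn, from left to right, this step is a [2+2] cycloaddition of two ketenes to a 4-alkylidene beta-lactone (the diketene type).

What has to change? C1-C8 is a new bond, and C6-O9 is a new bond. C1-C6 drops to a single bond, and C8-O9 drops to a single bond. So C1, C6, O9 and C8 make a ring of four atoms, and the carbon with the methoxy and methyl groups stays double-bonded to C8, outside the ring.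

The saddle point and the minima on both sides were optimised at B3LYP-D3(BJ)/def2-SVP, and every other level you meet here is a single point on those geometries. How high is the barrier at each level? And how many kilocalories separate each level from the geometry's own?

What follows is electronic energy at B3LYP-D3(BJ)/def2-SVP in the gas phase wherever nothing else is named, with each barrier counted from the separated molecules.

Take the shifts now. What does the dispersion term do? In the calculation, at B3LYP-D3(BJ)/def2-SVP, in electronic energy, the D3(BJ) dispersion term lowers the barrier, counted from the separated molecules, by 6.9 kcal/mol. What about the next level? Here, going from B3LYP-D3(BJ)/def2-SVP to B3LYP/6-31G(d)//B3LYP-D3(BJ)/def2-SVP, in electronic energy in the gas phase, raises the barrier, counted from the separated molecules, by 5.7 kcal/mol. And the last one, with another functional and another basis set? For this one, going from B3LYP-D3(BJ)/def2-SVP to M06-2X/6-311+G(d,p)//B3LYP-D3(BJ)/def2-SVP, in electronic energy in the gas phase, raises the barrier, counted from the separated molecules, by 3.8 kcal/mol.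

Now the barriers themselves, in that order of levels. The geometry's own level comes with a barrier in electronic energy above the separated molecules at B3LYP-D3(BJ)/def2-SVP in the gas phase that comes to 4.4 kcal/mol. Next to it stands a barrier in electronic energy above the separated molecules at B3LYP/def2-SVP//B3LYP-D3(BJ)/def2-SVP in the gas phase that comes to 11.4 kcal/mol. The calculation then has a barrier in electronic energy above the separated molecules at B3LYP/6-31G(d)//B3LYP-D3(BJ)/def2-SVP in the gas phase that comes to 10.2 kcal/mol. The fourth level carries a barrier in electronic energy above the separated molecules at M06-2X/6-311+G(d,p)//B3LYP-D3(BJ)/def2-SVP in the gas phase that comes to 8.2 kcal/mol.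

What about the two ends of the step, the separated ketenes and the ring product? First comes a -50.1 kcal/mol reaction energy in electronic energy between the separate, relaxed molecules of the two sides at B3LYP-D3(BJ)/def2-SVP in the gas phase. Beside it you can write a -44.9 kcal/mol reaction energy in electronic energy between the separate, relaxed molecules of the two sides at B3LYP/def2-SVP//B3LYP-D3(BJ)/def2-SVP in the gas phase. Then comes a -45.5 kcal/mol reaction energy in electronic energy between the separate, relaxed molecules of the two sides at B3LYP/6-31G(d)//B3LYP-D3(BJ)/def2-SVP in the gas phase. The fourth level closes the list with a -48.5 kcal/mol reaction energy in electronic energy between the separate, relaxed molecules of the two sides at M06-2X/6-311+G(d,p)//B3LYP-D3(BJ)/def2-SVP in the gas phase.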